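Notes for later, groups at the reacting atoms as drawn: in `[CH2:5]=[S+:7][O-:9].CN(C)C(=O)[C:6]#[CH:2]>>CN(C)C(=O)[C:6]1=[CH:2][O:9][S:7][CH2:5]1` the alkyne carbon C6 carries the dimethylamide group through its carbonyl carbon, C2 at the other end of the triple bond carries one hydrogen, and on the other partner C5 is a methylene end, doubly bonded to S7, which in turn holds O9. The step drawn here, read from left to right, is a 1,3-dipolar cycloaddition of a sulfine (a thiocarbonyl oxide) to an alkyne. The sulfine `[CH2:5]=[S+:7][O-:9]` is a three-atom chain of C5, S7 and O9, with a formal plus charge on S7 and a formal minus charge on O9. The alkyne `[CH:2]#[C:6]C(=O)N(C)C` is terminal and is also an amide, its nitrogen bearing two methyl groups. On the right, `CN(C)C(=O)[C:6]1=[CH:2][O:9][S:7][CH2:5]1` is one molecule with no formal charges, built on a five-membered ring of C6, C2, O9, S7 and C5. Two bonds form: C5-C6 is new, joining the methylene end to the amide-bearing carbon, and O9-C2 is new, joining the oxygen to the carbon with the hydrogen. C5-S7 drops to a single bond. C6-C2, a triple bond on the left, is the ring's double bond on the right.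

All energies are electronic energies in the gas phase; the two levels differ in how the energy is computed, not in the structures: the geometries are those of B3LYP-D3(BJ)/def2-SVP; a reaction energy is the difference between the separate, relaxed molecules of the two sides. At B3LYP-D3(BJ)/def2-SVP this step's reaction energy is -68.0 kcal/mol; at B3LYP-D3(BJ)/def2-TZVP it is -48.8 kcal/mol: the reaction energy shifts by +19.2 kcal/mol. Within the class, over 679 counted steps, shifts run from +17.7 kcal/mol to +20.7 kcal/mol in eight cases of ten, with a median of +19.0 kcal/mol; this step, one of those counted, lies inside that span. For a further step of this class, the class's rule gives that step's reaction energy at B3LYP-D3(BJ)/def2-TZVP as the one at B3LYP-D3(BJ)/def2-SVP plus 19.0 kcal/mol, give or take 1.7 kcal/mol (how far that span reaches from its median); what the margin covers is the shift's spread among the counted steps, not the error of either level. For this step the rule yields -68.0 kcal/mol plus 19.0 kcal/mol, that is -49.0 kcal/mol; at B3LYP-D3(BJ)/def2-TZVP the calculation gives -48.8 kcal/mol, 0.2 kcal/mol away, inside the margin.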